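`N#CC/[CH:4]=[S+:7]/[O-:5].C[C:1]#[C:3]c1ccoc1>>C[C:1]1=[C:3](c2ccoc2)[O:5][S:7][C@H:4]1CC#N`

`C1CC1/[CH:4]=[S+:7]/[O-:5].C[C:1]#[C:3]c1ccoc1>>C[C:1]1=[C:3](c2ccoc2)[O:5][S:7][C@@H:4]1C1CC1`

The two reactions shown share their class: either one, taken from left to right as drawn, is a 1,3-dipolar cycloaddition of a sulfine (a thiocarbonyl oxide) to an alkyne.

The cyanomethyl member and the cyclopropyl member share their alkyne: a triple bond between C1 and C3, with a methyl group on C1 and a furan ring, joined through one of its carbons, on C3. The left-hand side of each holds this alkyne beside a separate sulfine, in which C4 is doubly bonded to S7 and S7 is singly bonded to O5, with a formal positive charge on S7 and a formal negative charge on O5. The right-hand side of each is one molecule with a ring of five atoms, running C1, C3, O5, S7, C4 and back to C1, and the formal charges are gone. In both members two bonds form: C4-C1 and O5-C3. C4-S7 drops to a single bond, and C1-C3, triple on the left, stands double on the right. The members differ in one group, the group on C4. In the cyanomethyl member it is a methylene carbon bearing a cyano group; in the cyclopropyl member it is a three-membered carbon ring joined through one ring carbon. On both sides this group sits directly on C4, an atom whose bonds change: in the sulfine on the carbon bonded to S7, in the product on the ring carbon between S7 and C1.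

In the solvent model no structure is relaxed again: reactants and products stand as optimised in the gas phase; what is compared throughout is the electronic reaction energy at B3LYP-D3(BJ)/def2-SVP; lower means further towards the negative; at 1.0 kcal/mol or less apart, two reaction energies are too close to call; one definition serves both members: right-hand side less left-hand side, taken between the separate, relaxed molecules of the two sides.

The cyanomethyl member has a reaction energy of -65.5 kcal/mol in the gas phase, the cyclopropyl member one of -60.5 kcal/mol: the cyanomethyl member is lower in reaction energy by 5.0 kcal/mol.

For the reaction energy in a conductor-like polarizable continuum model of acetonitrile the calculation returns -60.1 kcal/mol for the cyanomethyl member and -54.9 kcal/mol for the cyclopropyl member; the difference comes to 5.2 kcal/mol, and the lower value belongs to the cyanomethyl member.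

Run the cyclopropyl member's reaction forwards and the cyanomethyl member's backwards, on paper: the energy of that exchange is the cyclopropyl member's reaction energy less the cyanomethyl member's.

The cyanomethyl member's reaction energy shifts by +5.4 kcal/mol between the gas phase and the conductor-like model of acetonitrile; the cyclopropyl member's shifts by +5.6 kcal/mol; the difference reads +5.0 kcal/mol in the gas phase and +5.2 kcal/mol in the conductor-like model of acetonitrile and so changes by 0.2 kcal/mol.

For 566 pairs from 461 reactions of the class, a pair's difference changes by a median of 0.5 kcal/mol, against 4.7 kcal/mol for a reaction energy alone, both as sizes; in eight pairs out of ten the change is 1.0 kcal/mol or less; a lower member can be named in the gas phase in 435 pairs: in the conductor-like model of acetonitrile the same member is lower in 411, the other in 1, and the call is too close in 23; this pair is part of that count.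

Given a further pair from this class, take the difference in the conductor-like model of acetonitrile to be its value in the gas phase: within 1.0 kcal/mol of that value eight times out of ten; of the 435 ranked pairs the ranking survives in 411; single reaction energies are shifted at least twice as much, 4.7 kcal/mol against 0.5 kcal/mol in the median; agreement between the two settings is counted; the accuracy of the continuum model is a separate matter.

Carried over unchanged, this pair's difference would be off by 0.2 kcal/mol, within the 1.0 kcal/mol allowed; and the cyanomethyl member keeps the lower reaction energy from the gas phase to the conductor-like model of acetonitrile.

How often such an estimate holds was counted on some computed cases of the class; for further cases it may hold less often.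

The def2-SVP basis is too small for the bonds of oxidised sulfur. On the same geometries the more reliable ωB97M-V/def2-TZVP gives gas-phase reaction energies of -54.1 kcal/mol for the cyanomethyl member and -49.9 kcal/mol for the cyclopropyl member.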